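Which bonds change when this amine oxide breaks apart, and how high is the barrier of that step? The reactant `[CH3:3][C@@H:7](C(C)(C)C)[N+:6](C)(C)[O-:1]` has a reacting carbon C7 that stands between a tert-butyl group and the methyl carbon C3, and C7 also carries one hydrogen and the nitrogen N6. N6 bears two methyl groups and the oxygen O1, with a formal positive charge on N6 and a formal negative charge on O1. H3 is one of the three hydrogens on C3. The reaction as drawn is `CC(C)(C)[C@H:7]([CH3:3])[N+:6](C)(C)[O-:1]>>CC(C)(C)[CH:7]=[CH2:3].C[N:6](C)[OH:1]`. As drawn, from left to right, this step is a Cope elimination. O1 takes H3 from C3: H3-C3 breaks and H3-O1 forms. C7-N6 breaks in the same step, and the one molecule becomes two. C3-C7 rises to a double bond. In the alkene `[CH2:3]=[CH:7]C(C)(C)C`, C3 is a methylene end, and C7 holds one hydrogen and the tert-butyl group and is no longer a stereocentre. In the hydroxylamine `C[N:6](C)[OH:1]`, O1 bears the former H3, and neither N6 nor O1 carries a formal charge. Harmonic frequencies, geometries and energies all come from B3LYP-D3(BJ)/def2-SVP; an ideal gas, 1 atm, 298.15 K; both barriers are heights above the reactant at its lowest located minimum; throughout this class one molecule passes through the saddle point. To the electronic barrier are added the changes in zero-point energy and thermal enthalpy and the entropy term, which is minus the temperature times the change in entropy. A correction of -5.4 kcal/mol leads from this step's barrier of 16.6 kcal/mol in electronic energy to 11.2 kcal/mol in free energy. A lone molecule gives up neither its translation nor much of its rotation on the way up, so the entropy term stays small: -1.3 kcal/mol. -4.5 kcal/mol is the median correction over 86 of the class's steps, and -5.5 kcal/mol to -3.5 kcal/mol holds four in five of them; the step told here lies inside that range. With 4.5 kcal/mol taken off, the electronic barrier met the barrier in free energy within 1.0 kcal/mol in at least four of five counted steps; the same serves for a further step of the class. On this step the rule predicts 12.1 kcal/mol, the calculation finds 11.2 kcal/mol, 0.9 kcal/mol away, inside the margin.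

How often such an estimate holds was counted on some computed cases of the class; for further cases it may hold less often.

This step's electronic barrier is better taken from ωB97M-V/def2-TZVP, which on the same geometries gives 25.8 kcal/mol.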